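Notes to self on the ring opening of `[H]/N=C(/C)[C:4]1(C)[N:1]=[C:6](O)[CH2:2]1` to `[H]/N=C(C)\[C:4](C)=[N:1]\[C:6](O)=[CH2:2]`.

Start with what the drawing shows. The ring has four atoms: C4, N1, C6 and C2. C4 is the fully substituted carbon; it carries a methyl group and the acetimidoyl side chain, and inside the ring it is joined to N1 and to C2. N1 is drawn with a double bond to C6. C6 carries the hydroxy group. C2 is a plain methylene carbon sitting between C6 and C4. In the product the ring is gone and the chain runs C4, N1, C6, C2, with C2 as a terminal methylene end.

The bookkeeping of the bonds is short. C4-C2 breaks. C6-C2 rises to a double bond. C6-N1 drops to a single bond. C4-N1 rises to a double bond. The four reacting atoms are the four ring atoms, so the transition state is a ring of four atoms.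

What would one expect from the structures alone? The forecaster reasoned that this is the nitrogen version of a four-membered ring alkene opening to a diene. It expected the stretching of the sigma bond and the twisting of the two ends to advance as one motion, so that the path would have a single stage. The forecaster judged that the opening should release energy, which would push the transition state toward the reactant side. It reasoned further that the geometry would need much reorganizing ahead of the new pi bonds, and it concluded that the transition state would be central. For the barrier the forecaster thought of the all-carbon parent ring as the reference. It expected the ring nitrogen, the hydroxy group turning outward and the conjugation with the side chain on C4 each to take something off that reference, but it was mistaken that the hydroxy group turns outward: that group sits on C6, and the ends that twist are C4 and C2.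

Conventions for what comes next: the level is B3LYP-D3(BJ)/def2-SVP in the gas phase and the energies are given in electronic energy, unless something else is named; a barrier is counted from the minimum at the reactant end of the path. Also, by bond order is meant the Wiberg bond order in the IAO basis.

Now walk the path from the reactant end, keeping an eye on the one bond that is cut. On the way up, 27% into the stretch of the path in which the bonds change, the electronic energy at B3LYP-D3(BJ)/def2-SVP in the gas phase stands at 27.4 kcal/mol above the minimum at the reactant end of the path; C4-C2 is 2.00 Å long (bond order 0.73).

Where does the top sit? The calculation says that the transition state comes at 49% of the stretch of the path in which the bonds change. For the breaking bond itself, C4-C2 reaches half of its change at 47% of that stretch. On the position: the blind forecast that the transition state would be central holds: judged by how far the bond changes have come, the transition state is central.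

How high is the top? The calculation gives a barrier of 33.3 kcal/mol in electronic energy above the minimum at the reactant end of the path at B3LYP-D3(BJ)/def2-SVP in the gas phase. A single point on the same geometry gives a barrier of 38.8 kcal/mol in electronic energy above the minimum at the reactant end of the path at ωB97M-V/def2-TZVP//B3LYP-D3(BJ)/def2-SVP in the gas phase. On the height: the blind forecast of 26.0 kcal/mol for the barrier in electronic energy above the minimum at the reactant end of the path at B3LYP-D3(BJ)/def2-SVP in the gas phase came out 7.3 kcal/mol too low.

Next, look at the far side of the top, where the two carbons are about to finish parting. There, 99% into the stretch of the path in which the bonds change, the electronic energy at B3LYP-D3(BJ)/def2-SVP in the gas phase stands at 19.7 kcal/mol above the minimum at the reactant end of the path; C4-C2 is 2.63 Å long (bond order 0.10).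

Last question: how many stages does the path have? On the shape: the blind forecast that the path would run in one stage holds: the path has a single stage.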